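`CO[B:8](OC)[C@@H:4]1[CH:5]=[CH:1][CH:6]=[C:2]1c1cccnc1`

Notes to self. Boron B8 carries two methoxy groups and sits on C4, the one saturated carbon of a five-membered ring. C4 has two ring neighbours: C5, which bears only hydrogen, and C2, which bears the pyridyl group. C5 is double-bonded to C1, and C2 to C6.

The reaction as drawn: `CO[B:8](OC)[C@@H:4]1[CH:5]=[CH:1][CH:6]=[C:2]1c1cccnc1>>CO[B:8](OC)[C@H:5]1[CH:4]=[C:2](c2cccnc2)[CH:6]=[CH:1]1`. B8-C5 forms and B8-C4 breaks in the same step. C5-C1 and C6-C2 each drop to a single bond, and C4-C2 and C1-C6 each rise to a double bond. The step drawn here, read from left to right, is a [1,5]-sigmatropic shift of a boryl group around a cyclopentadiene ring.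

From the structures one would expect the empty p orbital on boron to make the migration possible. The forecaster pictured a bridged transition state with boron over C4 and C5. It reasoned that lone pairs on the two oxygens should partly quench that orbital, and that this should keep the barrier up. For the reaction energy, the forecaster reasoned that the large terms should cancel, since both sides keep a conjugated diene with the pyridyl group on a diene carbon. The forecaster argued that moving boron one position away from C2 should bring some relief. It judged that the internal diene position of the pyridyl group should cost slightly. The forecaster concluded that these effects should roughly offset, leaving the step close to thermoneutral and slightly downhill.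

Now the height of the climb. Barriers are counted from the reactant at its lowest located minimum; unless something else is named they are given in electronic energy, in the gas phase, at ωB97M-V/def2-TZVP//B3LYP-D3(BJ)/def2-SVP. The calculation places the saddle point at a 16.1 kcal/mol barrier in electronic energy above the reactant at its lowest located minimum at ωB97M-V/def2-TZVP//B3LYP-D3(BJ)/def2-SVP in the gas phase. The blind forecast of 21.0 kcal/mol for the barrier in electronic energy above the reactant at its lowest located minimum at ωB97M-V/def2-TZVP//B3LYP-D3(BJ)/def2-SVP in the gas phase lies 4.9 kcal/mol over the calculated value.

Next, the kind of energy, with saddle point and geometries unchanged. Zero-point correction brings a 14.8 kcal/mol barrier in electronic energy with zero-point energy above the reactant at its lowest located minimum at ωB97M-V/def2-TZVP//B3LYP-D3(BJ)/def2-SVP in the gas phase. Next on the ladder stands a 14.7 kcal/mol barrier in enthalpy above the reactant at its lowest located minimum at ωB97M-V/def2-TZVP//B3LYP-D3(BJ)/def2-SVP in the gas phase. The free energy of activation is the Gibbs energy gap between the transition state and the reactant, the quantity that enters the rate constant. Here the calculation has a 15.2 kcal/mol barrier in free energy (harmonic, 1 atm) above the reactant at its lowest located minimum at ωB97M-V/def2-TZVP//B3LYP-D3(BJ)/def2-SVP in the gas phase. Low modes and the standard state come in with a 15.1 kcal/mol barrier in free energy (low modes after Grimme, 1 M) above the reactant at its lowest located minimum at ωB97M-V/def2-TZVP//B3LYP-D3(BJ)/def2-SVP in the gas phase.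

Now keep the geometries and swap the method. On the geometries optimised at B3LYP-D3(BJ)/def2-SVP, the saddle point's and those of the minima on both sides, the barrier in electronic energy above the reactant at its lowest located minimum in the gas phase comes to 17.2 kcal/mol at B3LYP-D3(BJ)/def2-SVP, 17.7 kcal/mol at B3LYP-D3(BJ)/def2-TZVP, 15.6 kcal/mol at M06-2X/6-311+G(d,p), 15.0 kcal/mol at M06-2X/6-31G(d) and 16.1 kcal/mol at ωB97M-V/def2-TZVP.

Continuum solvent comes last. Going from the gas phase to the SMD (solvation model based on density) continuum model of acetonitrile at B3LYP-D3(BJ)/def2-SVP, in electronic energy, lowers the barrier, counted from the reactant at its lowest located minimum, by 2.1 kcal/mol. Going from the gas phase to the SMD (solvation model based on density) continuum model of toluene at B3LYP-D3(BJ)/def2-SVP, in electronic energy, moves the barrier, counted from the reactant at its lowest located minimum, by 1.0 kcal/mol, which counts as about the same.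

Where does the step lead? The path ends on a 1.6 kcal/mol reaction energy in electronic energy between the minima at the two ends of the path at ωB97M-V/def2-TZVP//B3LYP-D3(BJ)/def2-SVP in the gas phase. The step carries a 2.1 kcal/mol reaction energy in electronic energy between the separate, relaxed molecules of the two sides at ωB97M-V/def2-TZVP//B3LYP-D3(BJ)/def2-SVP in the gas phase. The blind forecast of -1.0 kcal/mol for the reaction energy in electronic energy between the separate, relaxed molecules of the two sides at ωB97M-V/def2-TZVP//B3LYP-D3(BJ)/def2-SVP in the gas phase lies 3.1 kcal/mol under the calculated value.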